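The question: for the step `c1cc([N+:3]#[C-:4])co1.CS[c:2]1[n:9][n:7][c:8](SC)[n:11][n:6]1>>CS[C@@:2]12[C:4](=[N:3]c3ccoc3)[C@@:8](SC)([N:7]=[N:9]1)[N:11]=[N:6]2`, which bonds change, how high is the barrier, and where along the path does the transition state lie?

Two bonds have to be made, C4-C2 and C4-C8, and both of them end on C4, the terminal carbon of the isocyanide. None of the drawn bonds has to be broken outright. The step drawn here, read from left to right, is a [4+1] cycloaddition of an isocyanide to a 1,2,4,5-tetrazine.

The isocyanide `[C-:4]#[N+:3]c1ccoc1` carries a furan ring on N3, and N3 is joined to C4 by a triple bond. In the drawn product C4-N3 is a double bond, and C4 has become a bridge between C2 and C8. The furan ring is drawn alike on both sides.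

The tetrazine `CS[c:2]1[n:9][n:7][c:8](SC)[n:11][n:6]1` is a six-membered ring of four nitrogens and two carbons, with a methylthio group on each carbon. C2 and C8 are those two carbons, and they stand opposite each other across the ring. C2-N6 and C2-N9 drop to single bonds, and so do N11-C8 and C8-N7. N6-N11 and N7-N9 rise to double bonds. In the drawn product C2 and C8 each hold four single bonds: to sulfur, to C4 and to two nitrogens. Neither methylthio group takes part in the drawn change.

Here the level is B3LYP-D3(BJ)/def2-SVP in the gas phase, energies are told in electronic energy and a barrier is measured from the complex of the two partners, save where something else is named. Bond orders are Wiberg bond orders in the IAO basis. The path runs in one stage.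

Look at C4 and its distances to C2 and C8. The point at 2% of the stretch of the path in which the bonds change has an electronic energy at B3LYP-D3(BJ)/def2-SVP in the gas phase of 12.7 kcal/mol above the complex of the two partners, with 2.62 Å for C4-C2 (bond order 0.04), 2.56 Å for C4-C8 (0.05).

How high is the barrier to joining C4 to both C2 and C8? The calculation gives a 26.7 kcal/mol barrier at B3LYP-D3(BJ)/def2-SVP in the gas phase, in electronic energy, above the complex of the two partners, and beside it stands a 27.5 kcal/mol barrier at ωB97M-V/def2-TZVP//B3LYP-D3(BJ)/def2-SVP in the gas phase, in electronic energy, above the complex of the two partners.

Where does the transition state lie for the pair C4-C2 and C4-C8? The transition state is reached at 50% of the stretch of the path in which the bonds change.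

Is the transition state early or late for C4-C2 and C4-C8? Early or late is judged here by the bond orders: on average the two forming bonds have come 47% of their way at the transition state (early under 40%, late over 60%), which makes it central; the place on the way, in per cent of the stretch, is a second measure.

At that place the atoms to read are again C4, C2 and C8. The point at 50% of the stretch of the path in which the bonds change has an electronic energy at B3LYP-D3(BJ)/def2-SVP in the gas phase of 26.7 kcal/mol above the complex of the two partners, with 1.91 Å for C4-C2 (bond order 0.46), 2.11 Å for C4-C8 (0.33). The point at 50% of that stretch is not the path's end: its energy stands 15.6 kcal/mol above the minimum at the product end of the path. The step comes out with a reaction energy of 11.1 kcal/mol at B3LYP-D3(BJ)/def2-SVP in the gas phase, in electronic energy, between the minima at the two ends of the path.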